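The azide `C[Si](C)(C)[N:5]=[N+:3]=[N-:6]` carries a trimethylsilyl group on N5. N3 stands in the middle of the nitrogen chain with a formal positive charge, and N6 stands at the bare end with a formal negative charge. The alkyne `c1cc([C:2]#[CH:4])ccn1` has a triple bond between C2 and C4. C2 bears a pyridine ring, joined through the ring carbon opposite the ring nitrogen, and C4 bears a hydrogen.

What can these two molecules make? The two ends of the azide chain can add across the two ends of the triple bond, and this can happen in two orientations. One is the substituted carbon at substituted nitrogen path, drawn as `C[Si](C)(C)[N:5]=[N+:3]=[N-:6].c1cc([C:2]#[CH:4])ccn1>>C[Si](C)(C)[n:5]1[n:3][n:6][cH:4][c:2]1-c1ccncc1`. There the new bonds are N5-C2 and N6-C4, and the silyl group and the pyridine ring end up on neighbouring ring atoms. The other is the substituted carbon at terminal nitrogen path, drawn as `C[Si](C)(C)[N:5]=[N+:3]=[N-:6].c1cc([C:2]#[CH:4])ccn1>>C[Si](C)(C)[n:5]1[n:3][n:6][c:2](-c2ccncc2)[cH:4]1`. There the new bonds are N5-C4 and N6-C2, and C4 stands between the atoms that carry the two groups. No bond breaks as drawn: N5, N3 and N6 stay linked in a chain, and C2 stays joined to C4. Each product has a five-membered ring of three nitrogens and two carbons.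

Which orientation should have the lower barrier? The forecaster reasoned that the pyridine ring would be a weak acceptor on the triple bond. It mistook N6 for the nucleophilic end, which in an azide is the substituted nitrogen, here N5, and it thought that C4 would be the accepting end of the alkyne. On that basis, it expected that pairing N6 with C4 would give the substituted carbon at substituted nitrogen path a slight electronic bias. The forecaster expected that the silyl group and the flat pyridine ring would be forced toward each other on that path. It reasoned that the silyl group would face the small C4 on the other path. The forecaster judged that this effect would matter more than the electronic bias. The forecaster expected that the substituted carbon at terminal nitrogen path would have the lower barrier. It reasoned that the electronic bias would partly cancel that advantage, and it guessed a figure for the gap.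

The level is ωB97M-V/def2-TZVP//B3LYP-D3(BJ)/def2-SVP in the gas phase and the energies are given in electronic energy, unless something else is named; a barrier is counted from the separated molecules. The blind forecast that the substituted carbon at terminal nitrogen path would have the lower barrier does not hold: the barrier in electronic energy above the separated molecules at ωB97M-V/def2-TZVP//B3LYP-D3(BJ)/def2-SVP in the gas phase on the substituted carbon at substituted nitrogen path, 20.2 kcal/mol, is lower than that on the substituted carbon at terminal nitrogen path, 21.7 kcal/mol.

Now the size of the gap between the two barriers. The barrier in electronic energy above the separated molecules at ωB97M-V/def2-TZVP//B3LYP-D3(BJ)/def2-SVP in the gas phase of the substituted carbon at terminal nitrogen path lies 1.5 kcal/mol above that of the substituted carbon at substituted nitrogen path. The blind forecast of 1.5 kcal/mol for the gap by which the substituted carbon at terminal nitrogen path would lie below the other, both barriers taken in electronic energy above the separated molecules at ωB97M-V/def2-TZVP//B3LYP-D3(BJ)/def2-SVP in the gas phase, came out 3.0 kcal/mol too large. The substituted carbon at substituted nitrogen path is favoured over the substituted carbon at terminal nitrogen path, of the paths computed.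

How do the forming bonds stand at the two saddle points? The reacting atoms form a ring of five atoms at both transition states. N5-C2 at the transition state of the substituted carbon at substituted nitrogen path, 2.22 Å, is longer than N6-C4, 2.05 Å. Turning to the other path, N6-C2 at the transition state of the substituted carbon at terminal nitrogen path, 2.24 Å, is longer than N5-C4, 2.10 Å.

How far have the bonds come at these points? By bond order is meant the Wiberg bond order in the IAO basis, at B3LYP-D3(BJ)/def2-SVP. By that measure, the two paths are about the same in the mean share of their change in bond order that the two forming bonds have made and the synchronicity, all at the transition state. Looking inside a single saddle point, at the transition state of the substituted carbon at terminal nitrogen path, N5-C4 and N6-C2 are about equally far along. Along the reaction as a whole, the transition state is early in both paths.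

What do the two products come to, measured from the starting molecules? The reaction energy in electronic energy between the separate, relaxed molecules of the two sides at ωB97M-V/def2-TZVP//B3LYP-D3(BJ)/def2-SVP in the gas phase on the substituted carbon at substituted nitrogen path, -66.0 kcal/mol, is higher than that on the substituted carbon at terminal nitrogen path, -69.3 kcal/mol.

And the barriers from the method that supplied the geometries? The barrier in electronic energy above the separated molecules at B3LYP-D3(BJ)/def2-SVP in the gas phase on the substituted carbon at substituted nitrogen path, 14.2 kcal/mol, is lower than that on the substituted carbon at terminal nitrogen path, 16.5 kcal/mol.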